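Question: for the step `C[C:9]([CH:3]=[CH2:7])=[CH2:6].Fc1cc(F)cc(C[CH:8]=[O:5])c1>>C[C:9]1=[CH:3][CH2:7][C@H:8](Cc2cc(F)cc(F)c2)[O:5][CH2:6]1`, how high is the barrier, how long are the two new bonds at the transition state, and how far along the path does that transition state lie?

The forecaster reasoned from the structures that the carbonyl carbon C8 would be the electrophilic site. It reasoned, probably mistakenly, that C7 would be the more nucleophilic end of the diene because the methyl group on C9 would push electron density toward the far end of the conjugated system; a methyl group there normally makes the near end, C6, the more nucleophilic one. From this the forecaster expected the C7-C8 bond to develop well ahead of the C6-O5 bond. The forecaster pictured an electron-rich oxygen approaching a carbon already somewhat electron-rich, and it expected a long C6-O5 contact at the saddle point. The forecaster argued that the difluorophenyl group would raise the electrophilicity of the aldehyde only weakly because a saturated carbon would insulate it. It judged the aldehyde otherwise unactivated, and it expected a slow reaction without a Lewis acid. The forecaster guessed a figure for the barrier from that, and it guessed a distance for each forming bond. It expected the transition state to be central, with the carbon-carbon bond somewhat advanced and the carbon-oxygen bond still long.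

As drawn, from left to right, this step is a hetero-Diels-Alder reaction of a diene with a heterodienophile.

Of the two reactants, partner A is `[CH2:7]=[CH:3][C:9](=[CH2:6])C`, which bears C3, C6, C7 and C9, and partner B is `[O:5]=[CH:8]Cc1cc(F)cc(F)c1`, which bears O5 and C8. In the drawn product C7 is bonded to C3 and C8, and C6 is bonded to C9 and O5, which closes a six-membered ring. Two bonds form, C7-C8 and C6-O5. In the product C3-C9 rises to a double bond, while C7-C3, C9-C6 and C8-O5 each drop to a single bond. At the transition state the reacting atoms form a ring of six atoms, and the path is exo.

Along the path the bonds change in one stage. The saddle point has a single imaginary frequency of 533i cm-1. Of the stretching of the two forming bonds in the imaginary mode, C7-C8 makes up 62%, and of the stretching of the two forming bonds in the imaginary mode, C6-O5 makes up 38%.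

Before the two molecules meet, the frontier orbitals offer two possible pairings. Partner A has the HOMO of partner A at -6.4 eV at B3LYP-D3(BJ)/def2-SVP, and partner B has the LUMO of partner B at -1.0 eV at B3LYP-D3(BJ)/def2-SVP. The gap from the HOMO of partner A to the LUMO of partner B at B3LYP-D3(BJ)/def2-SVP, 5.4 eV, is smaller than the gap from the HOMO of partner B to the LUMO of partner A at B3LYP-D3(BJ)/def2-SVP, 6.2 eV.

The next question is the geometry of the saddle point. The optimised structure has C7-C8 measuring 2.05 Å at the transition state. The forecast of 2.05 Å for C7-C8 proved exactly right, which counts as a hit. The oxygen end of the ring shows C6-O5 measuring 2.07 Å. The forecast of 2.35 Å for C6-O5 proved 0.28 Å too long. The closed ring has C7-C8 measuring 1.53 Å at the product end of the path and C6-O5 measuring 1.41 Å.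

Lengths alone leave open how far the electrons have moved, and bond orders and charges speak to that. By bond order is meant the Wiberg bond order in the IAO basis, by charge the IAO charge, at B3LYP-D3(BJ)/def2-SVP. On the carbonyl group, C8 carries 0.28 e on C8 at the reactant end of the path and 0.16 e on C8 at the transition state. Its partner atom O5 carries -0.38 e on O5 at the reactant end of the path and -0.45 e on O5 at the transition state. At the diene terminus C6 the values are -0.30 e on C6 at the reactant end of the path and -0.13 e on C6 at the transition state. In the carbon chain of partner A stand C3-C9 with a bond order of 1.39, C7-C3 with a bond order of 1.43 and C9-C6 with a bond order of 1.46. The carbonyl bond has C8-O5 with a bond order of 1.45. The forming bonds stand at C7-C8 with a bond order of 0.47 and C6-O5 with a bond order of 0.34. C7-C8 stands at 47% of its change in bond order, and C6-O5 stands at 35% of its change in bond order. The two forming bonds have made 41% of their change in bond order on average. The blind forecast that the transition state would be central holds: this is a central transition state.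

That leaves the energies. For these, the setting, unless another is named: electronic energy, ωB97M-V/def2-TZVP//B3LYP-D3(BJ)/def2-SVP, the gas phase, with a barrier measured from the separated molecules. The whole step comes with a reaction energy of -30.0 kcal/mol between the separate, relaxed molecules of the two sides, in electronic energy at ωB97M-V/def2-TZVP//B3LYP-D3(BJ)/def2-SVP in the gas phase. On the way to the saddle point, the electronic distortion energy of partner B at B3LYP-D3(BJ)/def2-SVP in the gas phase, 14.4 kcal/mol, is smaller than that of partner A, 27.2 kcal/mol. Against that cost stands an electronic interaction energy of -22.5 kcal/mol between the two distorted partners at the transition state at B3LYP-D3(BJ)/def2-SVP in the gas phase. For the climb, the calculation yields a barrier that comes to 19.2 kcal/mol above the separated molecules, in electronic energy at B3LYP-D3(BJ)/def2-SVP in the gas phase. Then comes a barrier that comes to 25.7 kcal/mol above the separated molecules, in electronic energy at ωB97M-V/def2-TZVP//B3LYP-D3(BJ)/def2-SVP in the gas phase. The blind forecast of 28.0 kcal/mol for the barrier in electronic energy above the separated molecules at ωB97M-V/def2-TZVP//B3LYP-D3(BJ)/def2-SVP in the gas phase proved 2.3 kcal/mol too high.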